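`CCC(=O)CC[C:7](C)([CH3:4])[Se@@:1](C)=[O:2]>>CCC(=O)CC[C:7](C)=[CH2:4].C[Se:1][OH:2]`

`C[Se@:1](=[O:2])[C:7](C)(CCC(F)(F)F)[CH3:4]>>C[Se:1][OH:2].C[C:7](CCC(F)(F)F)=[CH2:4]`

Each of the two reactions drawn here, read from left to right, is a selenoxide syn elimination.

In the propanoyl member and the trifluoromethyl member the working end is the same: a selenoxide, with Se1 carrying a methyl group and the oxygen O2, and bonded to C7. C7 has no hydrogen of its own and holds three carbons besides selenium: a plain methyl group, the methyl carbon C4, and the start of a chain. H4 is one of the hydrogens on C4. The bond changes are the same in both: H4-O2 forms, H4-C4 breaks, C7-Se1 breaks, Se1-O2 drops to a single bond, and C4-C7 rises to a double bond. The one thing changed is the group at the outer end of the chain. From C7 the chain runs through two methylene carbons, and the outer one carries a propanoyl group, joined through its carbonyl carbon, in the propanoyl member, and a trifluoromethyl group in the trifluoromethyl member. This group sits on no reacting atom and on no neighbour of one. Each reaction gives two products. One is the alkene, with C4 as its methylene end and C7 carrying the methyl group and the chain, which keeps the changed group. The other, the same for both, is a small selenium compound in which Se1 holds its methyl group and O2, with the former H4 now on O2.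

Each structure is optimised at B3LYP-D3(BJ)/def2-SVP, and the harmonic frequencies are computed on it at the same level; no lower barrier is named where the two lie within 1.0 kcal/mol; all barriers here come from one level, B3LYP-D3(BJ)/def2-SVP, in the gas phase; either member's barrier starts from the reactant at its lowest located minimum; 298.15 K and 1 atm, ideal gas, are the conditions of the free energies. The propanoyl member comes to a barrier of 18.9 kcal/mol in electronic energy, the trifluoromethyl member to one of 18.1 kcal/mol, a gap of 0.8 kcal/mol: too close to call. The propanoyl member's barrier stands at 15.6 kcal/mol and the trifluoromethyl member's at 14.0 kcal/mol in free energy: the trifluoromethyl member has the lower barrier, by 1.6 kcal/mol. The propanoyl member's barrier moves by -3.3 kcal/mol from electronic energy to free energy, the trifluoromethyl member's by -4.1 kcal/mol; taken as the trifluoromethyl member's barrier less the propanoyl member's, the gap is -0.8 kcal/mol in electronic energy and -1.6 kcal/mol in free energy, a move of 0.8 kcal/mol. Over 76 counted pairs, made of 74 reactions of this class, the sizes of the moves have these medians: 3.9 kcal/mol for a barrier, 0.4 kcal/mol for a gap; for eight of ten gaps the move is 0.9 kcal/mol or less; the order that is called in electronic energy, in 50 pairs, stands in free energy in 40, is turned round in 1 and is too close to call in 9; this pair is among those counted. As for a further pair of this class, what the gap is in electronic energy serves as the estimate in free energy, and eight of ten stay within 0.9 kcal/mol of that; a single barrier is another matter: its median move, 3.9 kcal/mol, is at least twice the gap's, 0.4 kcal/mol; these numbers leave aside how near the harmonic treatment comes to the truth. With 0.8 kcal/mol, the move of this pair's gap lies within the allowance of 0.9 kcal/mol; too close to call in electronic energy, the pair's order is called in free energy: the trifluoromethyl member has the lower barrier.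

How often such an estimate holds was counted on some computed cases of the class; for further cases it may hold less often.

Outside that comparison, on the same geometries, the more reliable ωB97M-V/def2-TZVP gives electronic barriers of 27.7 kcal/mol for the propanoyl member and 25.7 kcal/mol for the trifluoromethyl member. By those values the trifluoromethyl member has the lower barrier.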